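Student: How far does the barrier of `COC(=O)[CH:2]=[N+:7]=[N-:6].CC[CH:4]=[S:8]>>CC[C@@H:4]1[N:6]=[N:7][C@H:2](C(=O)OC)[S:8]1` move between two kinds of calculation on one set of geometries, and what should I allow for on a next step of this class?

Tutor: Two bonds have to be made, C2-S8 and N6-C4, while the drawn double bonds C2-N7 and S8-C4 each drop to a single bond. As drawn, from left to right, this step is a 1,3-dipolar cycloaddition of a diazo compound to a thiocarbonyl group. The diazo compound, `COC(=O)[CH:2]=[N+:7]=[N-:6]`, has its carbon C2 bonded to N7, which carries the formal positive charge, and N7 is joined to the terminal N6, which carries the formal negative charge. C2 also bears one hydrogen and a methyl ester group. The other molecule, `CC[CH:4]=[S:8]`, is a thiocarbonyl compound with S8 double-bonded to C4, and C4 bears one hydrogen and an ethyl group. The product, `CC[C@@H:4]1[N:6]=[N:7][C@H:2](C(=O)OC)[S:8]1`, has a new five-membered ring in which S8 bridges C2 and C4 and a double bond joins N6 and N7. It carries no formal charges, and C2, with its ester group, and C4, with its ethyl group, are each drawn with a defined configuration.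

Barriers from the separated molecules, in electronic energy, in the gas phase, on geometries optimised at B3LYP-D3(BJ)/def2-SVP. This step's barrier is 3.1 kcal/mol at B3LYP-D3(BJ)/def2-SVP and 6.6 kcal/mol at B3LYP-D3(BJ)/def2-TZVP: it moves by +3.5 kcal/mol. In its class the 47 steps computed alike have a median move of +3.5 kcal/mol; eight of ten of those steps lie between +2.3 kcal/mol and +4.1 kcal/mol: this step lies inside that span. For a next step computed alike expect the barrier at B3LYP-D3(BJ)/def2-TZVP within 1.2 kcal/mol of its barrier at B3LYP-D3(BJ)/def2-SVP plus the class's median: eight of ten or more of the steps counted came within the allowance. By themselves this step's two barriers differ by 3.5 kcal/mol; the median puts the sum at 6.6 kcal/mol, a distance of 0.0 kcal/mol: within the allowance. This step belongs to the 47 steps counted.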